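Note to self, groups at the reacting atoms first, read straight off the drawing: `C[N:1]=[C:4]=Nc1cccc(F)c1.C[C:2](=[O:8])[OH:7]>>C[NH:1]/[C:4](=N/c1cccc(F)c1)[O:8][C:2](C)=[O:7]`. The step drawn here, read from left to right, is an addition of a carboxylic acid to a carbodiimide over a ring of six, giving the O-acylisourea.

In the carbodiimide, C4 stands between two cumulated double bonds and carries no other substituent. One of its nitrogens is N1, which bears a methyl group. The other nitrogen bears a phenyl ring with a fluorine meta to the point of attachment. The acid is acetic acid: C2 carries a methyl group, a double bond to O8 and a single bond to O7, and O7 holds H7.

Two bonds form and one breaks. H7 passes from O7 to N1, so O7-H7 breaks and N1-H7 forms. N1-C4 drops to a single bond, and N1 ends up with its methyl group, the former H7 and C4 as its three neighbours. C4-O8 is the new bond between the two molecules, and it goes to the oxygen drawn as the carbonyl oxygen of the acid, while O7, the hydroxyl oxygen, stays off C4. O8-C2 drops to a single bond and C2-O7 rises to a double bond, so the two oxygens swap roles on C2: O8 now bridges C4 and C2, and O7 is the carbonyl oxygen. In the product, C4 is bonded to N1, O8 and the aryl-bearing nitrogen.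

The zero of every barrier is the separated molecules; the level is B3LYP-D3(BJ)/def2-SVP throughout, and the kind of energy is electronic; the structures are the gas-phase ones throughout, and a solvent model is laid on them in single-point calculations. This step's barrier stands at 2.0 kcal/mol in the gas phase and at 4.6 kcal/mol in a conductor-like polarizable continuum model of toluene; that makes a shift of +2.6 kcal/mol. Among the steps counted for the class, 31 in all, the shifts centre on a median of +2.3 kcal/mol, with eight of ten inside +1.7 kcal/mol to +2.6 kcal/mol; this step is one of the counted; it lies at the upper edge of that span. For a further step that belongs to this class, to get the barrier in the conductor-like model of toluene, add 2.3 kcal/mol to the one in the gas phase; the margin on that is 0.6 kcal/mol (so far does the span reach from its median); no error of a continuum model is in that margin, only the spread of the shift. With this step's own numbers the rule reads 2.0 kcal/mol plus 2.3 kcal/mol, or 4.3 kcal/mol, while the conductor-like model of toluene gives 4.6 kcal/mol, and that leaves 0.3 kcal/mol, inside the margin; had nothing been added, 2.6 kcal/mol would lie between the two. For steps of this kind the more reliable ωB97M-V/def2-TZVP puts the gas-phase barrier about 6 kcal/mol higher than B3LYP-D3(BJ)/def2-SVP does, which would make it about 8 kcal/mol for this step.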